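Two bonds have to be made in `COC(=O)[CH:9]=[N+:5]=[N-:8].CCN(C)[C:3]#[N:2]>>CCN(C)[C:3]1=[N:2][N:8]=[N:5][C@@H:9]1C(=O)OC`, C9-C3 and N8-N2, and none has to be broken. As drawn, from left to right, this step is a 1,3-dipolar cycloaddition of a diazo compound to a nitrile. The diazo compound is methyl diazoacetate: C9 bears one hydrogen and the methyl ester group and is double-bonded to N5, the inner nitrogen, which carries the formal positive charge, while the terminal N8 carries the formal negative charge. The nitrile is a cyanamide: C3 is triple-bonded to N2 and singly bonded to an amine nitrogen that bears one methyl and one ethyl group. C9-N5 drops to a single bond, and C3-N2 ends as a double bond. What is new in the product is a five-membered ring of C3, N2, N8, N5 and C9, with no formal charge on any atom. C9 is now a stereocentre with hydrogen, the ester group, N5 and C3 around it, and C3 bears the amine nitrogen beside its double bond to N2. Geometries from B3LYP-D3(BJ)/def2-SVP; on them electronic energies in the gas phase, barriers from the separated molecules. 20.4 kcal/mol at B3LYP-D3(BJ)/def2-SVP, 24.5 kcal/mol at B3LYP-D3(BJ)/def2-TZVP: this step's barrier moves by +4.1 kcal/mol between the two. That move has a median of +3.5 kcal/mol in its class (55 steps computed alike) and runs from +2.4 kcal/mol to +7.0 kcal/mol in eight of ten: this step lies inside that span. For a next step computed alike expect the barrier at B3LYP-D3(BJ)/def2-TZVP within 3.5 kcal/mol of its barrier at B3LYP-D3(BJ)/def2-SVP plus the class's median: in the class itself that held for eight of ten or more of the steps. Left as it stands, this step's 20.4 kcal/mol at B3LYP-D3(BJ)/def2-SVP lies 4.1 kcal/mol from its barrier at B3LYP-D3(BJ)/def2-TZVP; adding the median gives 23.9 kcal/mol and leaves 0.6 kcal/mol: within the allowance. The 55 steps counted include this step.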